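What moves in `[H]/[O+]=[CH:3]/[NH:8]/[CH:2]=[C:6](/[O-:1])[CH2:5]C>>C[CH2:5][CH:3](O)[NH:8][CH:2]=[C:6]=[O:1]`? The forecaster thought of a shift: a saturated carbon would pass from one end of the chain to the other.

What do the structures themselves show? C5 carries a methyl group and is bonded to C6 on the left side of the arrow and to C3 on the right. So C3-C5 forms and C5-C6 breaks. C3 and C6 are linked through N8 and C2. On the left, C3 bears the protonated oxygen with its positive charge, and C6 bears O1 with its negative charge. On the right, both formal charges are gone. The oxygen on C3 stands as a hydroxyl group, and C6-O1 rises to a double bond.

Which way would the electrons go? The forecaster reasoned that the protonated oxygen would make C3 strongly electrophilic, and that the enolate oxygen O1 would push electron density into the carbon framework. It pictured an anionic shift of the alkyl carbon. C5 should leave C6 with its bonding pair, and C6 and O1 should collapse into a ketene. That pair should then enter the empty orbital at C3.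

How hard should such a shift be? The forecaster argued that a migrating saturated carbon would be a poor bridge. It reasoned that this carbon would have a single lobe to share between the two termini, and that the bent arrangement forced on it would give poor overlap. It concluded that the climb would be a hard one.

What should the top of that climb look like? The forecaster reasoned that the ketene would bring no gain until the migrating carbon had travelled a good part of the way across. It expected a balanced, central transition state. It expected the forming C3-C5 bond to be somewhat longer than the breaking C5-C6 bond, and both should be stretched well past a normal bond.

Is there one saddle point between the two ends? In the calculation, the path runs in one stage, and the saddle point carries a single imaginary frequency of 569i cm-1.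

How high is the climb? Energies are given in electronic energy at ωB97M-V/def2-TZVP//B3LYP-D3(BJ)/def2-SVP in the gas phase, unless something else is named, and a barrier is counted from the minimum at the reactant end of the path. The calculation puts the step at a 36.9 kcal/mol barrier in electronic energy above the minimum at the reactant end of the path at ωB97M-V/def2-TZVP//B3LYP-D3(BJ)/def2-SVP in the gas phase. The blind forecast of 32.0 kcal/mol for the barrier in electronic energy above the minimum at the reactant end of the path at ωB97M-V/def2-TZVP//B3LYP-D3(BJ)/def2-SVP in the gas phase was 4.9 kcal/mol too low.

Where does the path end? The step closes with a reaction energy of -15.6 kcal/mol in electronic energy between the minima at the two ends of the path at ωB97M-V/def2-TZVP//B3LYP-D3(BJ)/def2-SVP in the gas phase.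

What of the bond being made? The computed geometry has C3-C5 measuring 1.54 Å at the product end of the path. The saddle point has C3-C5 measuring 2.16 Å at the transition state. The forecast of 2.15 Å for C3-C5 was 0.01 Å too short, which counts as a hit.

And the bond being broken? The optimised structure starts from C5-C6 measuring 1.53 Å at the reactant end of the path. The saddle point has C5-C6 measuring 2.15 Å at the transition state. The forecast of 2.05 Å for C5-C6 was 0.10 Å too short, which counts as a hit.

One convention comes before the last question: charges are IAO charges and bond orders are Wiberg bond orders in the IAO basis, at B3LYP-D3(BJ)/def2-SVP. How far have the bonds come at the saddle point? The two bonds that carry the shift stand at a C3-C5 bond order of 0.41 at the transition state and a C5-C6 bond order of 0.37. Around them the chain shows a C6-O1 bond order of 1.85, a C2-C6 bond order of 1.52 and a C3-N8 bond order of 1.25. C3-C5 has made 42% of its change in bond order, and C5-C6 has made 62% of its change in bond order. The two forming and breaking bonds have made 52% of their change in bond order on average, and the calculation adds a synchronicity of 0.80 at the transition state. The blind forecast that the transition state would be central holds: the transition state is central.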